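Question: for the step `[H]/N=[C:9](\C)[CH2:8]/[C:7](N)=[CH:4]\C>>[H]/N=[C:9](\C)[C@@H:4](C)[C:7](N)=[CH2:8]`, which bonds change, what does the transition state look like, and how high is the barrier?

Read the drawn structures. In the reactant `[H]/N=[C:9](\C)[CH2:8]/[C:7](N)=[CH:4]\C`, C9 is an imine carbon that carries a methyl group and the imine nitrogen, and it is bonded to the methylene carbon C8. C8 is bonded to C7, which carries an amino group and is doubly bonded to C4. C4 bears one hydrogen and a methyl group. In the product `[H]/N=[C:9](\C)[C@@H:4](C)[C:7](N)=[CH2:8]`, C9 keeps its methyl group and its nitrogen and is bonded to C4, while C8 is a terminal methylene carbon.

Setting the two drawings side by side gives the list of changes. C9-C4 forms. C8-C9 breaks. C8-C7 rises to a double bond. C7-C4 drops to a single bond. The four reacting atoms C9, C8, C7 and C4 form a ring of four atoms at the transition state, and the product side is one molecule.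

What would one expect from the structures alone? The forecaster reasoned that the amino group on C7 pushes its lone pair into the double bond, so that C4 should be nucleophilic toward C9. The forecaster pictured C9 as the electrophilic partner, with its nitrogen expected to take up negative charge as the old bond stretches. It reasoned that this push would have begun to build the double bond to C8, so the breaking bond should be the one further along at the transition state. The new bond to C4 was expected to be the longer of the two. On the barrier, the forecaster argued that a four-centre arrangement should bond poorly at both ends of the three-carbon unit, and that the gas phase would offer nothing to stabilise separated charge. It thought the push and pull of the two nitrogen groups would nevertheless bring the cost below that of a plain hydrocarbon shift of this type.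

Now the geometry of the saddle point. The calculation gives this comparison of the two distances: C9-C4 at the transition state, 1.91 Å, and C8-C9, 1.90 Å, are about the same. On the forming bond, the blind forecast of 2.25 Å for C9-C4 at the transition state was 0.34 Å too long. On the breaking bond, the forecast of 2.10 Å for C8-C9 was 0.20 Å too long.

How far has each bond come? A word on terms: by bond order is meant the Wiberg bond order in the IAO basis, by charge the IAO charge, at B3LYP-D3(BJ)/def2-SVP on the data set's geometries. The calculation gives C9-C4 with a bond order of 0.53 at the transition state and C8-C9 with a bond order of 0.54. In shares of the whole change, C9-C4 has made 54% of its change in bond order, and C8-C9 has made 46% of its change in bond order. On the two changing bonds: the blind forecast that C8-C9 would be further along than C9-C4 at the transition state is one that the numbers lean against: they put C9-C4 ahead, though not by enough on every measure for a firm call. The two bonds of the three-carbon unit come out as C8-C7 with a bond order of 1.18 at the transition state and C7-C4 with a bond order of 1.12. As to where the saddle point lies between the two sides, the saddle point is central.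

How is the charge spread over the migrating carbon and the two carbons it bridges? The calculation finds a charge of 0.25 e on C9 at the transition state, beside a charge of -0.41 e on C8 and a charge of -0.24 e on C4.

Only now the energies, and a convention for them: unless something else is named, an energy here is an electronic energy at B3LYP-D3/TZVP in the gas phase, and a barrier is counted from the reactant as the data set optimised it on its own. Bond orders and charges are ours, at B3LYP-D3(BJ)/def2-SVP on the geometries of the RGD1 data set; the energies are that set's own, at B3LYP-D3/TZVP; the set assigned the saddle point to this reaction with a trained classifier, and it reports no path followed from it at a DFT level. For the forward direction the calculation gives a barrier in electronic energy at B3LYP-D3/TZVP in the gas phase (above the reactant as the data set optimised it on its own) that comes to 77.0 kcal/mol. On the barrier, the blind forecast of 32.0 kcal/mol for the barrier in electronic energy at B3LYP-D3/TZVP in the gas phase (above the reactant as the data set optimised it on its own) was 45.0 kcal/mol too low. The comparison of the two sides is a -1.8 kcal/mol reaction energy in electronic energy at B3LYP-D3/TZVP in the gas phase (between the molecules of the two sides, each as the data set optimised it on its own). For the way back the calculation gives a 78.8 kcal/mol reverse barrier in electronic energy at B3LYP-D3/TZVP in the gas phase (above the product as the data set optimised it on its own).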